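A forecaster handed this step would look to the ring on the right-hand side before anything else: `C/[CH:2]=[CH:6]/[CH:8]=[CH2:7].O=[N+]([O-])/[CH:5]=[CH:3]/C(F)(F)F>>C[C@@H:2]1[CH:6]=[CH:8][CH2:7][C@@H:3](C(F)(F)F)[C@@H:5]1[N+](=O)[O-]`. As drawn, from left to right, this step is a Diels-Alder reaction. Partner A is `[CH2:7]=[CH:8]/[CH:6]=[CH:2]/C`, which bears C2, C6, C7 and C8, and partner B is `O=[N+]([O-])/[CH:5]=[CH:3]/C(F)(F)F`, which bears C3 and C5.

Partner A is a chain of four carbons, C2, C6, C8 and C7, with double bonds at C2-C6 and C7-C8 and a methyl group on C2. Partner B has one double bond, C3-C5, with the nitro group on C5 and the trifluoromethyl group on C3. Two bonds form, C7-C3 and C2-C5, so a six-membered ring closes. C8-C6 rises to a double bond, while C2-C6, C7-C8 and C3-C5 each drop to a single bond.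

The forecaster reasoned that the nitro group would make partner B electron-poor. It reasoned that the trifluoromethyl group would withdraw too, mostly through induction. The forecaster thought that the methyl group on C2 would raise the highest occupied orbital of partner A and polarise it toward C7. On partner B the larger coefficient in the lowest empty orbital was expected on C3. Pairing C7 with C3 should then be the strongest orbital match. The forecaster concluded that C7-C3 would be the shorter and more developed bond at the transition state, and that C2-C5 would stay longer. A strongly activated partner B and a mildly electron-rich partner A should ease the climb, while the entropic cost of bringing two molecules together should add to the free-energy barrier. The forecaster judged that the transition state would sit early on the path, and that the geometry would stay close to the separated molecules.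

Now to the calculation, starting with the orbitals of the separate molecules. Partner A has the HOMO of partner A at -6.2 eV at B3LYP-D3(BJ)/def2-SVP and the LUMO of partner A at -0.8 eV at B3LYP-D3(BJ)/def2-SVP. Partner B has the HOMO of partner B at -8.7 eV at B3LYP-D3(BJ)/def2-SVP and the LUMO of partner B at -3.3 eV at B3LYP-D3(BJ)/def2-SVP. Looking across the two molecules, the gap from the HOMO of partner B to the LUMO of partner A at B3LYP-D3(BJ)/def2-SVP, 7.9 eV, is larger than the gap from the HOMO of partner A to the LUMO of partner B at B3LYP-D3(BJ)/def2-SVP, 2.9 eV.

Next comes the height of the climb. For the energies, unless the sentence names something else, read every energy as free energy (harmonic, 1 atm) at B3LYP-D3(BJ)/def2-TZVP on geometries from B3LYP-D3(BJ)/def2-SVP in the gas phase and every barrier as measured from the separated molecules. The barrier in free energy (harmonic, 1 atm) above the separated molecules in the gas phase, always with the saddle point and the minima on both sides as optimised at B3LYP-D3(BJ)/def2-SVP, comes to 17.9 kcal/mol at B3LYP-D3(BJ)/def2-SVP, 25.8 kcal/mol at ωB97M-V/def2-TZVP, 22.2 kcal/mol at ωB97X-D/def2-SVP, 27.5 kcal/mol at ωB97X-D/def2-TZVP and 23.4 kcal/mol at B3LYP-D3(BJ)/def2-TZVP. The blind forecast of 23.0 kcal/mol for the barrier in free energy (harmonic, 1 atm) above the separated molecules at B3LYP-D3(BJ)/def2-TZVP//B3LYP-D3(BJ)/def2-SVP in the gas phase lies 0.4 kcal/mol under the calculated value and counts as a hit. Over the whole step the calculation comes to a reaction energy that comes to -20.3 kcal/mol in free energy (harmonic, 1 atm) between the separate, relaxed molecules of the two sides at B3LYP-D3(BJ)/def2-TZVP//B3LYP-D3(BJ)/def2-SVP in the gas phase.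

The saddle point itself is the next thing to look at. The path runs in one stage. At the transition state the reacting atoms form a ring of six atoms, in the endo shape. The optimised structure has C7-C3 at 2.17 Å at the transition state. The forecast of 2.12 Å for C7-C3 is 0.05 Å shorter than the calculated value and counts as a hit. The other new bond stands as C2-C5 at 2.46 Å. The forecast of 2.55 Å for C2-C5 is 0.09 Å longer than the calculated value and counts as a hit. For scale, the closed ring carries C7-C3 at 1.54 Å at the product end of the path and C2-C5 at 1.56 Å.

How far have the bonds come at that point? Here bond orders are Wiberg bond orders in the IAO basis and charges are IAO charges, at B3LYP-D3(BJ)/def2-SVP. The two new bonds appear as C7-C3 with a bond order of 0.39 at the transition state and C2-C5 with a bond order of 0.23. Within the old chain of partner A the saddle point has C8-C6 with a bond order of 1.35, C7-C8 with a bond order of 1.49 and C6-C2 with a bond order of 1.54, and the alkene of partner B keeps C3-C5 with a bond order of 1.46. On the charge side, partner A has given up 0.23 e of charge at the transition state, and partner B has taken up 0.23 e of charge at the transition state. Put as a share of the whole change, C7-C3 stands at 38% of its change in bond order at the transition state, and C2-C5 stands at 22% of its change in bond order. The two forming bonds have made 30% of their change in bond order on average. The blind forecast that the transition state would be early holds: the transition state is early. For steps of this kind the more reliable ωB97M-V/def2-TZVP puts the reaction energy about 10 kcal/mol lower than B3LYP-D3(BJ)/def2-TZVP does, which would make it about -30 kcal/mol in free energy for this step.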